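Two groups sit next to the reacting atoms in `C[N:4]=[N+:2]=[N-:3].CC(C)(C)C[C:5]#[CH:1]>>CC(C)(C)C[c:5]1[n:3][n:2][n:4](C)[cH:1]1`: a methyl group on N4 of the azide, and on C5 of the alkyne a methylene group that carries a tert-butyl group. As drawn, from left to right, this step is a 1,3-dipolar cycloaddition of an azide to an alkyne. The azide is a chain of three nitrogens, with a formal positive charge on N2 in the middle and a formal negative charge on N3 at the end, which carries no group. The alkyne is terminal: C1 carries one hydrogen, and C1-C5 is a triple bond. Two bonds form, N4-C1 and N3-C5, which joins the nitrogen with the methyl group to the carbon with the hydrogen, and the bare end nitrogen to the carbon with the methylene group. The product is a five-membered ring of two carbons and three nitrogens, running C5, N3, N2, N4, C1, with no formal charge on any atom. Each barrier stands above the separated molecules; a solvent model enters by single points alone, on the geometries optimised in the gas phase; the level is B3LYP-D3(BJ)/def2-SVP throughout, and the kind of energy is electronic. This step's barrier stands at 16.9 kcal/mol in a conductor-like polarizable continuum model of acetonitrile and at 15.6 kcal/mol in the SMD (solvation model based on density) continuum model of acetonitrile, and the shift is -1.3 kcal/mol. Looking at all 465 counted steps of this class, the shift of the barrier has -1.1 kcal/mol as its median and -1.3 kcal/mol to -0.8 kcal/mol as the span of eight in ten; this step is one of the counted; it lies at the lower edge of that span. Turning to a further step of this class, the class's rule gives that step's barrier in the SMD model of acetonitrile as the one in the conductor-like model of acetonitrile less 1.1 kcal/mol, in most cases within 0.3 kcal/mol (so far does the span reach from its median); the margin tells how well the one model's barrier can stand in for the other's, nothing on either model's accuracy. Carried out on this step, the rule gives 16.9 kcal/mol less 1.1 kcal/mol, that is 15.8 kcal/mol; the barrier computed in the SMD model of acetonitrile is 15.6 kcal/mol; the two lie 0.2 kcal/mol apart, inside the margin; without the 1.1 kcal/mol of the rule the gap is 1.3 kcal/mol.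

How often such an estimate holds was counted on some computed cases of the class; for further cases it may hold less often.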